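Two reactants and one product are drawn: `Fc1c(F)c(F)c([C:5]#[N+:7][S-:4])c(F)c1F.CC(C)(C)[C:8]#[CH:2]>>CC(C)(C)[c:8]1[s:4][n:7][c:5](-c2c(F)c(F)c(F)c(F)c2F)[cH:2]1`. In the forecaster's view the first thing to notice was a nitrile sulfide unit, a dipole with a small frontier gap and little to lose in delocalization on bending. As drawn, from left to right, this step is a 1,3-dipolar cycloaddition of a nitrile sulfide to an alkyne. Partner A is `Fc1c(F)c(F)c([C:5]#[N+:7][S-:4])c(F)c1F`, which bears S4, C5 and N7, and partner B is `[CH:2]#[C:8]C(C)(C)C`, which bears C2 and C8.

The drawing fixes the atoms involved. In partner A, C5 carries the pentafluorophenyl ring, N7 stands between C5 and S4, and S4 is the terminal atom. In partner B, C8 carries the tert-butyl group and C2 is the terminal alkyne carbon, bearing hydrogen. Two bonds form, C5-C2 and S4-C8, and the new ring holds S4, N7, C5, C2 and C8. The tert-butyl group stays on C8, now bonded to S4, and the pentafluorophenyl ring stays on C5, now bonded to C2.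

The forecaster reasoned that the pentafluorophenyl group should make C5 the electrophilic end and the dipole a poor donor and a good acceptor. The forecaster judged that the tert-butyl group would make the alkyne modestly electron-rich and that C2 should be its nucleophilic site. The main orbital interaction was expected to run from the alkyne toward the dipole, with C2 reaching for C5. A barrier above the separated molecules was expected to be low for such a dipole. The forecaster assumed that the contact of the two large groups in a dispersion-corrected gas-phase treatment would bring it down a little further. The forecaster reasoned that the polarity should draw C2 close to C5. It reasoned too that the large sulfur atom should make a long bond with a naturally greater forming distance. The forecaster concluded that a strongly exothermic step with a low barrier should have an early transition state, with both forming bonds still distant from their product lengths.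

The carbon-carbon contact comes first. The optimised structure has a C5-C2 distance of 2.27 Å at the transition state. The forecast of 2.20 Å for C5-C2 is 0.07 Å shorter than the calculated value and counts as a hit. The finished ring has a C5-C2 distance of 1.44 Å at the product end of the path.

Next comes the contact to sulfur, where the optimised structure has an S4-C8 distance of 2.93 Å at the transition state. The forecast of 2.60 Å for S4-C8 is 0.33 Å shorter than the calculated value. In the finished ring there stands an S4-C8 distance of 1.74 Å at the product end of the path.

The energies need a convention: unless something else is named, an energy here is an electronic energy at B3LYP-D3(BJ)/def2-TZVP on geometries from B3LYP-D3(BJ)/def2-SVP in the gas phase, and a barrier is counted from the separated molecules. The overall step comes with a reaction energy of -78.8 kcal/mol in electronic energy between the separate, relaxed molecules of the two sides at B3LYP-D3(BJ)/def2-TZVP//B3LYP-D3(BJ)/def2-SVP in the gas phase. The barrier in electronic energy above the separated molecules in the gas phase, always with the saddle point and the minima on both sides as optimised at B3LYP-D3(BJ)/def2-SVP, comes to 6.0 kcal/mol at B3LYP-D3(BJ)/def2-SVP, 8.4 kcal/mol at PBE0-D3(BJ)/def2-TZVP, 10.2 kcal/mol at ωB97X-D/def2-SVP, 13.2 kcal/mol at ωB97X-D/def2-TZVP and 8.9 kcal/mol at B3LYP-D3(BJ)/def2-TZVP. The blind forecast of 11.0 kcal/mol for the barrier in electronic energy above the separated molecules at B3LYP-D3(BJ)/def2-TZVP//B3LYP-D3(BJ)/def2-SVP in the gas phase lies 2.1 kcal/mol over the calculated value.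

Bonding at the saddle point is the last question. By bond order is meant the Wiberg bond order in the IAO basis, by charge the IAO charge, at B3LYP-D3(BJ)/def2-SVP. The two forming bonds carry a C5-C2 bond order of 0.24 at the transition state and an S4-C8 bond order of 0.18. The two bonds drawn as triple in the reactants stand at a C5-N7 bond order of 2.12 and a C2-C8 bond order of 2.63. C5-C2 has made 20% of its change in bond order, and S4-C8 has made 15% of its change in bond order. On average the two forming bonds stand at 17% of their change in bond order. The blind forecast that the transition state would be early holds: the transition state is early. For steps of this kind the more reliable ωB97M-V/def2-TZVP puts the reaction energy about 9 kcal/mol lower than B3LYP-D3(BJ)/def2-TZVP does, which would make it about -88 kcal/mol for this step. ωB97M-V/def2-TZVP also gives this step a barrier of 10.5 kcal/mol.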